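Read the two molecules as drawn. The alkene `[CH2:8]=[CH:2]C` has a double bond between C2 and C8; C2 bears a methyl group and one hydrogen, and C8 is a methylene end. Its partner `N[CH:4](O)[CH:5](N)O` is a chain of two carbons, C4 and C5. Each of them carries an amino group, a hydroxyl group and one hydrogen: H4 sits on C4 and H5 on C5.

Which bonds must change? The products are `C[CH2:2][CH3:8]` and `N/[C:4](O)=[C:5](\N)O`. H5-C5 breaks and C2-H5 forms. H4-C4 breaks and C8-H4 forms. C2-C8 drops to a single bond, and C5-C4 rises to a double bond. The reacting atoms C4, H4, C8, C2, H5 and C5 form a ring of six atoms at the transition state.

What would one expect from the structures alone? The forecaster reasoned that weakening two strong bonds from carbon to hydrogen at once should be costly. It reasoned that the amino and hydroxyl groups would make C4 and C5 willing to give up hydrogen, and that they would stabilise the developing double bond, so the barrier was expected to stay well under that of an unsubstituted donor. The forecaster thought that C8 would be the natural site for the first hydrogen to arrive, since the developing charge should be better tolerated on the secondary C2. H4-C4 was therefore expected to change before H5-C5. The forecaster judged that the transition state should be central, since it pictured an energy release paired with little heavy-atom motion. It expected a single stage with one barrier.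

Two conventions come before any number. For the energies, what follows is electronic energy at B3LYP-D3(BJ)/def2-SVP in the gas phase wherever nothing else is named, with each barrier counted from the complex of the two partners. For the bonds, the charges are IAO charges and the bond orders are of Wiberg's kind, in the IAO basis.

Where do the four bonds to hydrogen stand in the middle of the stretch? Look at both hydrogens, each between its old carbon and its new one: at 50% of the stretch of the path in which the bonds change the electronic energy at B3LYP-D3(BJ)/def2-SVP in the gas phase is 41.6 kcal/mol above the complex of the two partners, with C2-H5 at 1.61 Å (bond order 0.18), C8-H4 at 1.57 Å (0.22), H5-C5 at 1.15 Å (0.74), H4-C4 at 1.18 Å (0.71).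

How high is the top? The path passes over a barrier of 51.1 kcal/mol in electronic energy above the complex of the two partners at B3LYP-D3(BJ)/def2-SVP in the gas phase. A second level on the same geometry gives a barrier of 61.2 kcal/mol in electronic energy above the complex of the two partners at ωB97M-V/def2-TZVP//B3LYP-D3(BJ)/def2-SVP in the gas phase. On the height, the blind forecast of 30.0 kcal/mol for the barrier in electronic energy above the complex of the two partners at B3LYP-D3(BJ)/def2-SVP in the gas phase came out 21.1 kcal/mol too low.

Where on the path does the top lie? The transition state lies at 62% of the stretch of the path in which the bonds change. The blind forecast that the transition state would be central holds: judged by how far the bond changes have come, the transition state is central.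

What do the hydrogens look like beyond the top? The same four distances are the thing to watch: at 74% of the stretch of the path in which the bonds change the electronic energy at B3LYP-D3(BJ)/def2-SVP in the gas phase is 41.0 kcal/mol above the complex of the two partners, with C2-H5 at 1.17 Å (bond order 0.74), C8-H4 at 1.15 Å (0.79), H5-C5 at 1.58 Å (0.20), H4-C4 at 1.64 Å (0.16).

Does one hydrogen cross before the other? For the bonds that break, H4-C4 is half changed at 59% of the stretch of the path in which the bonds change, and H5-C5 is half changed at 64% of that stretch. As to the sequence, the blind forecast that H4-C4 would change before H5-C5 along the path stays open: the calculation does not settle it.

How many stages does the path have? Regarding its shape, the forecast that the path would run in one stage holds: the path has a single stage.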